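In `N#C[C:9]1=[CH:6]C[CH:8]=[CH:3]1` a five-membered ring holds two conjugated double bonds and one methylene group; the cyano group stands on C9, which is joined to C6 and C3. The ends of the four-carbon unit are C6 and C8. In `[CH2:2]=[CH:7]C#N` the second cyano group stands on C7, while C2 is a plain methylene end. Two bonds form: C6-C7 is a new bond, and C8-C2 is a new bond. C9-C3 rises to a double bond, whereas C6-C9, C3-C8 and C7-C2 each drop to a single bond. The reacting atoms form a ring of six atoms at the endo transition state, and the product `N#CC1=C[C@@H]2C[C@H](C#N)[C@H]1C2` is bicyclic, with the methylene group as the bridge. How high is this one saddle point, and how does the answer depend on the kind of energy and on the zero of the count?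

A convention comes before any value: what follows is electronic energy at ωB97M-V/def2-TZVP on geometries from B3LYP-D3(BJ)/def2-SVP in the gas phase wherever nothing else is named, with each barrier counted from the separated molecules. The calculation finds a barrier of 16.8 kcal/mol in electronic energy above the separated molecules at ωB97M-V/def2-TZVP//B3LYP-D3(BJ)/def2-SVP in the gas phase. The kinds of energy are then taken in turn. With the vibrational ground level included, the same saddle point has a barrier of 18.8 kcal/mol in electronic energy with zero-point energy above the separated molecules at ωB97M-V/def2-TZVP//B3LYP-D3(BJ)/def2-SVP in the gas phase. The thermal terms give a barrier of 18.0 kcal/mol in enthalpy above the separated molecules at ωB97M-V/def2-TZVP//B3LYP-D3(BJ)/def2-SVP in the gas phase. The step to free energy is next, and the result is a barrier of 31.7 kcal/mol in free energy (harmonic, 1 atm) above the separated molecules at ωB97M-V/def2-TZVP//B3LYP-D3(BJ)/def2-SVP in the gas phase. The soft vibrations can be handled in another way, which leads to a barrier of 32.1 kcal/mol in free energy (low modes after Grimme, 1 atm) above the separated molecules at ωB97M-V/def2-TZVP//B3LYP-D3(BJ)/def2-SVP in the gas phase. The standard state of a free energy names the concentration or pressure at which every species is taken, and for dissolved species it is by custom a concentration of one mole per litre. Referred to that concentration, the computed value is a barrier of 30.2 kcal/mol in free energy (low modes after Grimme, 1 M) above the separated molecules at ωB97M-V/def2-TZVP//B3LYP-D3(BJ)/def2-SVP in the gas phase.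

From where else can the count begin? The two molecules form a complex ahead of the saddle point, and this minimum is a starting point of its own. Seen from it, the step has a barrier of 22.8 kcal/mol in electronic energy above the complex of the two partners at ωB97M-V/def2-TZVP//B3LYP-D3(BJ)/def2-SVP in the gas phase. In free energy the same zero yields a barrier of 26.2 kcal/mol in free energy (low modes after Grimme, 1 atm) above the complex of the two partners at ωB97M-V/def2-TZVP//B3LYP-D3(BJ)/def2-SVP in the gas phase. How far apart do the two zeros lie on the surface of the geometry optimisation itself? There, counted from the complex of the two partners the barrier in electronic energy at B3LYP-D3(BJ)/def2-SVP in the gas phase is 7.4 kcal/mol higher than counted from the separated molecules. One caution: in a basis of this size each partner borrows the other's basis functions once the two are close, which lowers the complex and the transition state by a few kcal/mol against the separated molecules (basis-set superposition).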